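What has to be known about the step `N([C@H](CC(C)C)C)C(=O)[C@@H](CC(O)=O)NC(c1ccc(-[c:11]2[n:6][n:1][c:2]([n:4][n:3]2)C)cc1)=O.CO[CH:9]=[CH2:8]>>CC(C[C@@H](NC(=O)[C@@H](CC(O)=O)NC(=O)c1ccc([C@@:11]23[N:6]=[N:1][C@:2](C)([N:4]=[N:3]3)[C@H:9]([CH2:8]2)OC)cc1)C)C`? The forecaster pictured the double bond of the methyl vinyl ether adding in one concerted act across the opposite ring carbons C2 and C11 of the substrate. Read left to right, the step is a cycloaddition of an alkene to a tetrazine, as far as the bicycle that still holds nitrogen.

What can be read off the drawing? In the substrate C11 carries the aryl ring with its amide, and C2 carries a methyl group. In the methyl vinyl ether C9 bears the methoxy group and C8 is the methylene end. In the product C11-C8 and C2-C9 are new bonds, C8-C9 drops to a single bond, and N4-N3 and N6-N1 rise to double bonds.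

Which of the two new bonds comes closer at the transition state? The forecaster reasoned that the methoxy group polarised the alkene and made C8 the nucleophilic end. It reasoned that C11 would suit C8 as a partner, since the aryl group could stabilise charge built up in the ring. The forecaster expected the methyl group to make C2 less electrophilic. The approach of C9 to the methyl-bearing C2 should also delay that bond. The forecaster expected an asynchronous transition state with C11-C8 clearly the shorter of the two.

And what is the barrier? The forecaster judged that the electron poverty of the tetrazine and the strong donor would make the approach easy. It reasoned that an enol ether was a fairly reactive partner. The forecaster expected the methyl and aryl substituents to activate the ring only weakly. The peptide side chain was thought to lie too far away to matter. The forecaster guessed one figure for the barrier and one for each length.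

Now the energies. Barriers are counted from the separate molecules, in gas-phase electronic energy. Both energies and geometries rest on OrbMol v2, which is a neural network potential. The potential mimics ωB97M-V with def2-TZVPD. A small network taught on similar steps at the potential's target DFT level corrected both geometries and energies.

How high, then, is the climb? The calculation finds a 15.8 kcal/mol barrier. The blind forecast of 9.0 kcal/mol for the barrier lies 6.8 kcal/mol under the calculated value. The barrier comes from a single starting conformer.

And what separates the two sides? This step carries a -16.6 kcal/mol reaction energy between the isolated, relaxed molecules of both sides.

Next, the bonds themselves. GFN2-xTB provided charges and Wiberg bond orders. What do the new bonds look like once made? The product carries C11-C8 measuring 1.55 Å at the path's end and C2-C9 at 1.56 Å at the path's end.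

What has happened to the ring at the transition state? The two ring bonds at C11 show an N3-C11 bond order of 1.17 in the transition structure and a C11-N6 bond order of 1.19. Those at C2 show a C2-N4 bond order of 1.24 and a C2-N1 bond order of 1.24. The nitrogen pairs show an N4-N3 bond order of 1.56 and an N6-N1 bond order of 1.54. The former alkene bond shows a C8-C9 bond order of 1.43. The new bonds show a C11-C8 bond order of 0.41 and a C2-C9 bond order of 0.26.

Has charge moved between the partners? The substrate has taken up electron density at the transition state, and the methyl vinyl ether has given up electron density at the transition state.

Now the two distances at the transition state, one bond at a time. The computed structure shows C11-C8 of length 2.00 Å in the transition state. The forecast of 2.05 Å for C11-C8 is 0.05 Å longer than the calculated value. The other new bond appears as C2-C9 at 2.19 Å at the transition state. The guess of 2.45 Å for C2-C9 is 0.26 Å longer than the calculated value.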